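In the reactant `C[C@@H:6]1[CH2:5][C@@H:10]2[CH:2]=[CH:9][C@H:1]1[CH:8]=[CH:11]2`, a methyl group sits on C6, and C5 next to it is a methylene. C6 is bonded to C1 and C5 to C10; C1 and C10 are the two bridgeheads, each carrying one hydrogen and no other group. Three bridges join them: the saturated pair C6 and C5, the pair C9 and C2 linked by a double bond, and the pair C8 and C11 linked by a double bond. C1 thus stands next to C6, C9 and C8, and C10 next to C5, C2 and C11. The step as drawn is `C[C@@H:6]1[CH2:5][C@@H:10]2[CH:2]=[CH:9][C@H:1]1[CH:8]=[CH:11]2>>C[CH:6]=[CH2:5].[cH:10]1[cH:2][cH:9][cH:1][cH:8][cH:11]1`. The step drawn here, read from left to right, is a retro-Diels-Alder loss of an alkene from a bicyclooctadiene to an arene.

Two bonds break, C10-C5 and C1-C6. C6-C5 rises to a double bond in `[CH2:5]=[CH:6]C`, and the methyl group stays on C6. The atoms C1, C9, C2, C10, C11 and C8 remain joined in one ring and end as `[cH:10]1[cH:2][cH:9][cH:1][cH:8][cH:11]1`. The drawn single bonds C10-C2, C10-C11, C9-C1 and C1-C8 gain double-bond character in that ring, and the drawn double bonds C2-C9 and C8-C11 become bonds of that ring as well.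

From these structures one would expect a single concerted event in which both bonds go. The forecaster reasoned that an intermediate was ruled out, on the mistaken premise that cleaving one bond alone would leave a diradical with little to stabilise it; in fact one end would be a delocalised cyclohexadienyl radical. The forecaster pictured a cyclic electron shift that would keep the process on one stage. The two bonds should still differ. The forecaster expected C1-C6 to stretch and break ahead of C10-C5, since the methyl group on C6 would stabilise the partial radical or carbenium-like character developing there. C5 would have no such help as an unsubstituted methylene. The forecaster reasoned that stretching two carbon-carbon single bonds in a rigid framework would cost energy before the new ring could repay it. The methyl group should trim that cost slightly. The forecaster inferred a value for the barrier from that balance. The forecaster assumed a strongly downhill step, which should rule out a late transition state. The forecaster concluded that the transition state would be central, since the bonds would need to stretch only partway before delocalisation in the new ring could begin.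

What remains is to follow the two breaking bonds along the path and to ask where its summit lies and what height it reaches. The level is B3LYP-D3(BJ)/def2-SVP in the gas phase and the energies are given in electronic energy, unless something else is named; a barrier is counted from the minimum at the reactant end of the path. In addition, by bond order is meant the Wiberg bond order in the IAO basis.

On the climb, the atoms to watch are C10 with C5 and C1 with C6. At 22% of the stretch of the path in which the bonds change the electronic energy at B3LYP-D3(BJ)/def2-SVP in the gas phase is 20.4 kcal/mol above the minimum at the reactant end of the path, with C10-C5 at 1.84 Å (bond order 0.78), C1-C6 at 1.94 Å (0.72).

The next thing to look at is the summit of the path. Where along the path does it lie? The transition state lies at 45% of the stretch of the path in which the bonds change. And what height does it reach? The calculation gives a 28.5 kcal/mol barrier in electronic energy above the minimum at the reactant end of the path at B3LYP-D3(BJ)/def2-SVP in the gas phase. Next to it comes a 35.5 kcal/mol barrier in electronic energy above the minimum at the reactant end of the path at ωB97M-V/def2-TZVP//B3LYP-D3(BJ)/def2-SVP in the gas phase. Concerning the height, the blind forecast of 39.0 kcal/mol for the barrier in electronic energy above the minimum at the reactant end of the path at B3LYP-D3(BJ)/def2-SVP in the gas phase came out 10.5 kcal/mol too high.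

Do C1-C6 and C10-C5 give way one after the other or in one motion? C1-C6 is half changed at 43% of the stretch of the path in which the bonds change, and C10-C5 is half changed at 46% of that stretch. C1-C6 and C10-C5 are about equally far along at the transition state. As for their sequence, the blind forecast that C1-C6 would change before C10-C5 along the path stays open: the calculation does not settle it. The forecast that the transition state would be central holds: judged by how far the bond changes have come, the transition state is central.

Past the summit, the same two bonds come into view once more. At 49% of the stretch of the path in which the bonds change the electronic energy at B3LYP-D3(BJ)/def2-SVP in the gas phase is 28.2 kcal/mol above the minimum at the reactant end of the path, with C10-C5 at 2.12 Å (bond order 0.43), C1-C6 at 2.18 Å (0.39). At 49% of that stretch the path is not yet at its end: the energy there lies 37.6 kcal/mol above the minimum at the product end of the path. The step as a whole has a reaction energy in electronic energy between the minima at the two ends of the path at B3LYP-D3(BJ)/def2-SVP in the gas phase that comes to -9.4 kcal/mol. The blind forecast that the path would run in one stage holds: the path runs in one stage.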